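`C[C:8](=[O:7])[C:3](c1ccco1)=[C:2]=[O:6].FC(F)(F)[CH:5]=[O:4]`

Two bonds have to be made, O7-C5 and C2-O4, in the reaction `C[C:8](=[O:7])[C:3](c1ccco1)=[C:2]=[O:6].FC(F)(F)[CH:5]=[O:4]>>C[C:8]1=[C:3](c2ccco2)[C:2](=[O:6])[O:4][C@@H:5](C(F)(F)F)[O:7]1`. The step drawn here, read from left to right, is a [4+2] cycloaddition of an alpha-oxoketene with a carbonyl compound to a 1,3-dioxin-4-one. What is each molecule? On the left you have the alpha-oxoketene `C[C:8](=[O:7])[C:3](=[C:2]=[O:6])c1ccco1`. Its ketene unit runs from C3 through C2 to O6, and the acetyl group on C3 brings the carbonyl of C8 and O7. Its partner, the carbonyl compound `[O:4]=[CH:5]C(F)(F)F`, is trifluoroacetaldehyde, with C5 as the carbonyl carbon and O4 as its oxygen. On the right stands one molecule, `C[C:8]1=[C:3](c2ccco2)[C:2](=[O:6])[O:4][C@@H:5](C(F)(F)F)[O:7]1`, which contains a six-membered ring with two ring oxygens. Which atoms do the new bonds join? O7 of the acetyl group bonds to C5 of the aldehyde, and O4 bonds to the ketene carbon C2. What happens to the double bonds as drawn? O7-C8 drops to a single bond, C3-C2 drops to a single bond, and C5-O4 drops to a single bond, while C8-C3 rises to a double bond. Does any pair of atoms lose its bond altogether? As drawn, none does. And what sits at the reacting atoms? C5 carries a hydrogen and the trifluoromethyl group, and you see it drawn with one defined configuration in the product. C3 carries the furan ring, and C8 carries the methyl group. The two reaction energies told here are taken between the separate, relaxed molecules of the two sides, as the product side's energy less the reactant side's; geometries, harmonic frequencies and energies are all computed at B3LYP-D3(BJ)/def2-SVP in the gas phase; throughout this class two molecules become one. This step's reaction energy: -38.1 kcal/mol in electronic energy, -33.1 kcal/mol with zero-point energy; the correction is +5.0 kcal/mol. The correction is a change in zero-point energy, the energy that every vibration keeps even at absolute zero: one molecule made from two has more vibrations than the two had together. Whatever the class, over 22,029 computed steps in which two molecules become one, the largest with 28 non-hydrogen atoms, the median correction is +4.5 kcal/mol, four in five from +3.4 kcal/mol to +5.6 kcal/mol; so a step of no known class is estimated by its electronic reaction energy plus 4.5 kcal/mol, with 1.1 kcal/mol as the margin. That margin comes from the classes counted, most of them cycloadditions, and holds less often outside them. In this class by itself 473 steps are counted: a median correction of +5.1 kcal/mol, with four in five from +4.4 kcal/mol to +6.4 kcal/mol; the step told here stands inside that range. On a further step of the class the estimate of the reaction energy with zero-point energy is its electronic reaction energy plus 5.1 kcal/mol, give or take 1.3 kcal/mol (how far that range reaches from its median); such a margin covers the correction alone and says nothing of how accurate either reaction energy is. On this step, by the count of molecules alone, -38.1 kcal/mol plus 4.5 kcal/mol gives -33.6 kcal/mol, 0.5 kcal/mol from the computed -33.1 kcal/mol: inside the count's margin of 1.1 kcal/mol. The class's rule yields -38.1 kcal/mol plus 5.1 kcal/mol, that is -33.0 kcal/mol, and leaves 0.1 kcal/mol to the computed -33.1 kcal/mol: inside the class's margin of 1.3 kcal/mol; the nearer estimate is the class's.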